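At the reactant end of the path, before any bond has started to change, the step stands as drawn: `C=CC[N+:1](=[CH2:4])[O-:6].c1csc([C:7]#[CH:8])c1>>C=CC[N:1]1[CH2:4][CH:8]=[C:7](c2cccs2)[O:6]1`. As drawn, from left to right, this step is a 1,3-dipolar cycloaddition of a nitrone to an alkyne.

The nitrone `C=CC[N+:1](=[CH2:4])[O-:6]` has three reacting atoms bonded in the chain C4, N1, O6. C4 is a methylene end that carries two hydrogens and is joined to N1 by a double bond. N1 bears the formal positive charge, and O6, joined to N1 by a single bond, bears the formal negative charge. The third substituent on N1 is an allyl group, attached through its saturated methylene carbon; the carbon-carbon double bond at the far end of that group has no label and stands unchanged in the product.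

The alkyne `c1csc([C:7]#[CH:8])c1` brings two carbons joined by a triple bond. C8 is the terminal carbon and carries one hydrogen. C7 is the internal carbon and bears a thiophene ring, attached through the ring carbon next to sulfur. That ring has five atoms, four carbons and one sulfur, and it also stands unchanged in the product.

Two bonds form between the partners. C4-C8 forms between the methylene end of the nitrone and the terminal carbon of the alkyne. O6-C7 forms between the oxygen and the carbon that bears the thiophene ring. Within the nitrone, C4-N1 drops to a single bond. Within the alkyne, C8-C7 drops from a triple to a double bond. N1-O6 is drawn as a single bond on both sides of the arrow.

The product `C=CC[N:1]1[CH2:4][CH:8]=[C:7](c2cccs2)[O:6]1` is a neutral molecule with a ring closed through N1, C4, C8, C7 and O6. In it, C4 is a ring methylene between N1 and C8. C8 still carries its hydrogen and is double-bonded to C7. C7 bears the thiophene ring and O6, and N1 bears the allyl group. The formal charges of the nitrone are gone.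

At the saddle point the reacting atoms form a ring of five atoms. How far have C4-C8 and O6-C7 come there, and where does this step stand among its like?

A bond's progress is the share made of its change in Wiberg bond order from end to end of the path; the energies, electronic, in the gas phase, at B3LYP-D3(BJ)/def2-SVP, count from the complex of the two partners. The step has a barrier of 15.0 kcal/mol and a reaction energy of -43.5 kcal/mol. The saddle point in numbers: C4-C8 2.08 Å (bond order 0.40) and O6-C7 2.38 Å (bond order 0.20). The 223 steps of its class, computed alike, have a median of 31% for how far the two forming bonds have come at the saddle point, and eight of ten lie between 28% and 33%; here it is 29% on the mean: this step lies at the lower edge of that span. Cut in two at their median reaction energy, -43.3 kcal/mol, these steps part so: the more downhill half has its saddle points at a median of 29%, the other half at 32%: in this class the bonds have come less far at the saddle points of the more downhill steps; this step is of the more downhill half. Three classes computed alike, in the order of their median reaction energies, each with that median and with the median of how far the bonds have come at its saddle points: this step's class, 223 steps: -43.3 kcal/mol, 31%; a rearrangement of an isocyanide to a nitrile, 195 steps: -19.3 kcal/mol, 61%; a 1,3-shift of a silyl group from nitrogen to oxygen, 46 steps: +9.2 kcal/mol, 51%.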